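One bond has to be broken in `C[C@@:7]1(c2ccc([N+](=O)[O-])cc2)[CH2:9][CH:1]=[N:3]1>>C/[C:7](c1ccc([N+](=O)[O-])cc1)=[N:3]/[CH:1]=[CH2:9]`, namely C9-C7, and no bond has to be made between atoms that start apart. The reactant is a four-membered ring of three carbons and one nitrogen, running C7, C9, C1, N3 and back to C7, with a double bond between C1 and N3. C7 is a ring carbon drawn with a defined configuration, and it bears a methyl group and a benzene ring with a nitro group at the para position. The neighbouring ring atoms carry no such groups: C9 is a methylene carbon, C1 bears one hydrogen, and N3 bears no group at all. The break at C9-C7 opens the ring. In the same step, C9-C1 rises to a double bond, N3-C7 rises to a double bond and C1-N3 drops to a single bond. What is new in the product is an open chain in which N3 stands between two double bonds, one to C7 and the other reaching through C1 to a terminal methylene carbon, C9.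

The numbers of 46 reactions of our own computing, each, as drawn, a four-electron ring opening of a 1-azetine, stand together on a card (a summary in numbers, counted over reactions of one class) of this reaction's class; all of them start from a 1-azetine with a methoxy or phenyl group at position 2 and a group at position 4, or a 4-methyl-1-azetine with a second group at position 4; the card takes, of each reaction, the path that forms the new carbon-nitrogen double bond in the (Z) form. At ωB97M-V/def2-TZVP//B3LYP-D3(BJ)/def2-SVP in the gas phase, all energies are electronic; a barrier counts from the minimum at the reactant end of the path. The barriers on the card centre on a median of 37.6 kcal/mol and, for eight of ten, stay between 35.7 kcal/mol and 41.6 kcal/mol. Tried on its own members, each left out in turn, the median of the others misses the calculated barrier by 1.8 kcal/mol on the mean; 65% of these estimates lie within two kcal/mol. Without this reaction in the count the card's median, its estimate, is 37.7 kcal/mol. 37.5 kcal/mol is the barrier from this reaction's own calculation. That lies inside the span of the card's middle eight tenths. At 0.2 kcal/mol too high, the estimate's miss is smaller than the card's mean error of 1.8 kcal/mol. At the saddle point, C9-C7 measures 2.15 Å to 2.19 Å in eight of ten of the card's reactions, 2.17 Å by the card's estimate and 2.17 Å in the calculation.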